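`N#C[C:7]1(C#N)[CH2:2][N:3]1c1ccncc1>>N#C[C-:7](C#N)[N+:3](c1ccncc1)=[CH2:2]`

`N#C[C:7]1(C#N)[CH2:2][N:3]1c1c(F)c(F)c(F)c(F)c1F>>N#C[C-:7](C#N)[N+:3](c1c(F)c(F)c(F)c(F)c1F)=[CH2:2]`

Read from left to right, both reactions drawn here are of one class: each is a ring opening of an aziridine to an azomethine ylide.

The single change between the two structures is the group on N3. In the 4-pyridyl member that group is a pyridine ring, bonded to N3 through the ring carbon opposite the ring nitrogen; in the pentafluorophenyl member it is a benzene ring with a fluorine atom on each of the five carbons that are not bonded to N3. Everything else in the two reactants is drawn alike. Each is an aziridine, a three-membered ring of N3, C2 and C7. C2 is a methylene carbon with two hydrogens, and C7 bears two cyano groups. N3 carries no hydrogen: its three bonds go to C2, to C7 and to the varied group. In both reactions one bond breaks, C7-C2, the ring bond opposite N3, and no new bond forms. N3-C2 rises to a double bond, and N3 stays bonded to C7 through a single bond. The varied group stands directly on N3, the atom that gains bond order to C2, one atom away from C2 and C7, the two ends of the breaking bond. It is drawn unchanged on both sides of each reaction. The products are open chains of C2, N3 and C7: C2 is a terminal methylene, N3 bears a formal positive charge and keeps the varied group, and C7 bears a formal negative charge and keeps both cyano groups.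

All barriers here come from one level, B3LYP-D3(BJ)/def2-SVP, in the gas phase; which barrier is the lower is said only for gaps over 1.0 kcal/mol; for either member a barrier is the height above the reactant at its lowest located minimum; the geometries come from B3LYP-D3(BJ)/def2-SVP for both kinds of energy, the harmonic frequencies from the same level; the free energies are for 298.15 K, each molecule taken as an ideal gas at 1 atm.

The 4-pyridyl member comes to a barrier of 25.2 kcal/mol in electronic energy, the pentafluorophenyl member to one of 29.2 kcal/mol; the gap is 4.0 kcal/mol, and the lower barrier is the 4-pyridyl member's.

For the 4-pyridyl member the barrier in free energy is 23.5 kcal/mol, for the pentafluorophenyl member it is 26.9 kcal/mol, a gap of 3.4 kcal/mol with the 4-pyridyl member as the lower.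

The 4-pyridyl member's barrier moves by -1.7 kcal/mol from electronic energy to free energy, the pentafluorophenyl member's by -2.3 kcal/mol; the gap between the two, counted as the pentafluorophenyl member's barrier less the 4-pyridyl member's, changes from +4.0 kcal/mol to +3.4 kcal/mol, by 0.6 kcal/mol.

With 90 pairs of 50 reactions of this class counted, the median size of a barrier's move is 1.6 kcal/mol, that of a gap's move 0.1 kcal/mol; 0.2 kcal/mol or less is the move of eight gaps in ten; the order that is called in electronic energy, in 16 pairs, stands in free energy in 14, is turned round in none and is too close to call in 2; this pair is one of those counted.

For a further pair of this class, take the gap in electronic energy as the estimate of the gap in free energy, usually to within 0.2 kcal/mol; a single barrier is another matter: its median move, 1.6 kcal/mol, is at least twice the gap's, 0.1 kcal/mol; what is counted is what the change of the kind of energy does to a pair's gap, not the error of the harmonic treatment.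

With 0.6 kcal/mol, the move of this pair's gap lies beyond the allowance of 0.2 kcal/mol; the order of the two holds, with the 4-pyridyl member the lower in electronic energy as in free energy.

How often such an estimate holds was counted on some computed cases of the class; for further cases it may hold less often.

Outside that comparison, on the same geometries, the more reliable ωB97M-V/def2-TZVP gives electronic barriers of 33.5 kcal/mol for the 4-pyridyl member and 38.5 kcal/mol for the pentafluorophenyl member.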